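At the reactant end of the path stand two partners, joined by no bond as drawn: `CC[N:6]=[N+:5]=[N-:4]` and `FC(F)(F)OC[C:2]#[CH:1]`. The nitrogen partner holds a chain of three nitrogen atoms. N6 carries the ethyl group, N5 in the middle bears a formal positive charge, and N4 at the terminus bears a formal negative charge. The other partner holds a carbon-carbon triple bond, C1-C2. C1 is the terminal carbon and carries a hydrogen. C2 carries a methylene group, and that methylene leads through an oxygen atom to the trifluoromethyl group. The structure on the other side of the arrow is `CC[n:6]1[n:5][n:4][c:2](COC(F)(F)F)[cH:1]1`.

The step drawn here, read from left to right, is a 1,3-dipolar cycloaddition of an azide to an alkyne.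

Reading the two sides against each other, two bonds must form. N6-C1 joins the nitrogen bearing the ethyl group to the terminal carbon, and N4-C2 joins the terminal nitrogen to the carbon bearing the methylene group. Five atoms, N6, N5, N4, C2 and C1, thus make up the ring of the drawn product, with the ethyl group on N6, a hydrogen on C1 and the side chain on C2. N6-N5, N5-N4 and C1-C2 lie in that ring as well. The ethyl group and the chain of methylene, oxygen and trifluoromethyl stand alike on both sides of the arrow. The drawing shows the two ends alone; the way between them belongs to the calculation.

Here the level is B3LYP-D3(BJ)/def2-SVP in the gas phase, energies are told in electronic energy and a barrier is measured from the complex of the two partners, save where something else is named. Throughout, bond orders are Wiberg bond orders in the IAO basis.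

The atoms to watch are N6 and C1, and N4 and C2. Once 25% of the stretch of the path in which the bonds change lies behind, the electronic energy at B3LYP-D3(BJ)/def2-SVP in the gas phase has come to 16.1 kcal/mol above the complex of the two partners; N6-C1 measures 2.18 Å (bond order 0.25), N4-C2 measures 2.30 Å (0.22).

Where on the path does the transition state lie? The transition state comes at 29% of the stretch of the path in which the bonds change.

How high does that transition state stand? The climb comes out as a barrier that comes to 16.2 kcal/mol above the complex of the two partners, in electronic energy at B3LYP-D3(BJ)/def2-SVP in the gas phase. Beside it the calculation places a barrier that comes to 20.2 kcal/mol above the complex of the two partners, in electronic energy at ωB97M-V/def2-TZVP//B3LYP-D3(BJ)/def2-SVP in the gas phase.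

How far have the two forming bonds come at the transition state? The two forming bonds have made 21% of their change in bond order at the transition state, on average: by that measure (under 40% early, over 60% late) it is early; where it lies on the way, in per cent of the stretch, is another measure.

Then N6-C1 and N4-C2 come up once more. Once 100% of the stretch of the path in which the bonds change lies behind, the electronic energy at B3LYP-D3(BJ)/def2-SVP in the gas phase has come to 56.0 kcal/mol below the complex of the two partners; N6-C1 measures 1.41 Å (bond order 1.22), N4-C2 measures 1.40 Å (1.28).

At 100% of that stretch the path is not yet at its end: the energy there lies 17.8 kcal/mol above the minimum at the product end of the path.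

The step as a whole has a -73.8 kcal/mol reaction energy between the minima at the two ends of the path, in electronic energy at B3LYP-D3(BJ)/def2-SVP in the gas phase.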